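`CC(C)[N:8]=[N+:6]=[N-:2].N#C[C:7]#[C:5]C#N>>CC(C)[n:8]1[n:6][n:2][c:5](C#N)[c:7]1C#N`

`C[Si](C)(C)[N:8]=[N+:6]=[N-:2].N#C[C:7]#[C:5]C#N>>C[Si](C)(C)[n:8]1[n:6][n:2][c:5](C#N)[c:7]1C#N`

The two reactions shown share their class: either one, taken from left to right as drawn, is a 1,3-dipolar cycloaddition of an azide to an alkyne.

The single change between the two structures is the group on N8: an isopropyl group, bonded through its central carbon, in the isopropyl member, and a trimethylsilyl group, bonded through silicon, in the trimethylsilyl member. On the left-hand side of each reaction stand two separate molecules: an azide, whose three nitrogens run N8, N6, N2 in a chain, and an alkyne, whose triple bond joins C7 to C5, each of these carbons bearing a cyano group. The alkyne is one and the same molecule in both members. On the right-hand side stands a single molecule, built on a ring of five atoms that runs N8, N6, N2, C5, C7 and closes back on N8. The right-hand side has two bonds that the left-hand side lacks: N8-C7 forms and N2-C5 forms. As drawn, no two atoms lose their connection: C7-C5, a triple bond on the left, is a ring bond on the right. The changed group sits directly on an atom whose bonds change: on N8, the end of the azide chain on the left and a ring atom bonded to C7 on the right.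

A reaction energy is, for both members, the difference between the separate, relaxed molecules of the two sides, left-hand side subtracted from right-hand side; the structures of reactants and products were optimised once, at B3LYP-D3(BJ)/def2-SVP, and both levels use them; the reaction energies compared are electronic ones, for the gas phase; lower means further towards the negative; at 1.0 kcal/mol or less apart, two reaction energies are too close to call.

The isopropyl member's reaction energy at B3LYP-D3(BJ)/def2-SVP amounts to -71.5 kcal/mol, the trimethylsilyl member's to -65.4 kcal/mol: the isopropyl member is lower in reaction energy by 6.1 kcal/mol.

Taken at ωB97M-V/def2-TZVP, the reaction energy is -76.8 kcal/mol in the isopropyl member's case and -70.5 kcal/mol in the trimethylsilyl member's; the isopropyl member's reaction energy is the lower of the two, by 6.3 kcal/mol.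

On paper, the trimethylsilyl member's reaction forwards and the isopropyl member's backwards add up to an exchange, whose energy is the trimethylsilyl member's reaction energy less the isopropyl member's.

The isopropyl member's reaction energy shifts by -5.3 kcal/mol between B3LYP-D3(BJ)/def2-SVP and ωB97M-V/def2-TZVP; the trimethylsilyl member's shifts by -5.1 kcal/mol; that takes the difference from +6.1 kcal/mol to +6.3 kcal/mol: a change of 0.2 kcal/mol.

From 504 reactions of this class 697 pairs were formed and counted: signs aside, the median is 0.6 kcal/mol for a reaction energy's shift and 0.4 kcal/mol for a difference's change, and 0.8 kcal/mol bounds the change in eight pairs out of ten; for the 438 pairs that can be ranked at B3LYP-D3(BJ)/def2-SVP, the ranking at ωB97M-V/def2-TZVP is the same in 398, reversed in none and too close to call in 40; this pair was itself counted for the class.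

If a pair is a new one of this class, carry the difference at B3LYP-D3(BJ)/def2-SVP over unchanged; eight times out of ten the difference at ωB97M-V/def2-TZVP lies within 0.8 kcal/mol of that; of the 438 ranked pairs the ranking survives in 398; a difference changes by 0.4 kcal/mol in the median, a reaction energy on its own shifts by 0.6 kcal/mol: more, though not twice as much; whether either level is right in itself, these counts do not say.

This pair: a change of 0.2 kcal/mol in the difference, within the 0.8 kcal/mol that covers eight pairs in ten; the ranking is the same both times: the isopropyl member lies lower at B3LYP-D3(BJ)/def2-SVP and at ωB97M-V/def2-TZVP.

How often such an estimate holds was counted on some computed cases of the class; for further cases it may hold less often.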